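The ring in which the bonds change has six atoms at the saddle point of the step `C/[CH:3]=[CH:1]/[CH:2]=[O:7].CS/[CH:4]=[CH:6]/C>>CS[C@H:4]1[O:7][CH:2]=[CH:1][C@@H:3](C)[C@@H:6]1C`: C3, C1, C2 and O7 of `C/[CH:3]=[CH:1]/[CH:2]=[O:7]`, and C4 and C6 of `C/[CH:6]=[CH:4]/SC`. Read off the drawn structures, `C/[CH:3]=[CH:1]/[CH:2]=[O:7]` has a methyl group on C3, a double bond C3-C1, a single bond C1-C2 and a double bond C2-O7, while `C/[CH:6]=[CH:4]/SC` has a double bond C6-C4, with a methyl group on C6 and a methylthio group on C4. Two bonds form, C3-C6 and O7-C4, and they close the six-membered ring of `CS[C@H:4]1[O:7][CH:2]=[CH:1][C@@H:3](C)[C@@H:6]1C`. In that product, C1-C2 rises to a double bond, while C3-C1, C2-O7 and C6-C4 each drop to a single bond. The transition state has the exo shape with respect to the methyl group on C6, but is endo with respect to the methylthio group. The step drawn here, read from left to right, is a hetero-Diels-Alder reaction of a heterodiene with an alkene. The donor group on the alkene sits under the heterodiene's two inner atoms, and the group on the alkene's other carbon points away from them.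

The saddle point and the minima on both sides were optimised at B3LYP-D3(BJ)/def2-SVP in the gas phase; each of the other levels discussed here is a single point on those geometries. Three questions stand open for this one saddle point. How high is the barrier at each level? What reaction energy does each level give? And how far does each barrier lie from the figure at the geometry's own level?

What follows is electronic energy at B3LYP-D3(BJ)/def2-SVP in the gas phase, with each barrier counted from the separated molecules, wherever nothing else is named. The calculation starts from a 12.8 kcal/mol barrier in electronic energy above the separated molecules at B3LYP-D3(BJ)/def2-SVP in the gas phase. The first single point gives a 25.0 kcal/mol barrier in electronic energy above the separated molecules at B3LYP/6-31G(d)//B3LYP-D3(BJ)/def2-SVP in the gas phase. Next comes an 18.6 kcal/mol barrier in electronic energy above the separated molecules at M06-2X/def2-TZVP//B3LYP-D3(BJ)/def2-SVP in the gas phase. The third single point yields a 19.0 kcal/mol barrier in electronic energy above the separated molecules at ωB97M-V/def2-TZVP//B3LYP-D3(BJ)/def2-SVP in the gas phase.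

Now the two sides of the step. The starting figure here is a reaction energy of -27.4 kcal/mol in electronic energy between the separate, relaxed molecules of the two sides at B3LYP-D3(BJ)/def2-SVP in the gas phase. The first single point gives a reaction energy of -15.9 kcal/mol in electronic energy between the separate, relaxed molecules of the two sides at B3LYP/6-31G(d)//B3LYP-D3(BJ)/def2-SVP in the gas phase. Next comes a reaction energy of -27.3 kcal/mol in electronic energy between the separate, relaxed molecules of the two sides at M06-2X/def2-TZVP//B3LYP-D3(BJ)/def2-SVP in the gas phase. The third single point yields a reaction energy of -27.2 kcal/mol in electronic energy between the separate, relaxed molecules of the two sides at ωB97M-V/def2-TZVP//B3LYP-D3(BJ)/def2-SVP in the gas phase.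

There remains the distance of each barrier from the figure at the geometry's own level, taken in the same order. For the first single point, going from B3LYP-D3(BJ)/def2-SVP to B3LYP/6-31G(d)//B3LYP-D3(BJ)/def2-SVP, in electronic energy in the gas phase, raises the barrier, counted from the separated molecules, by 12.2 kcal/mol. For the second, going from B3LYP-D3(BJ)/def2-SVP to M06-2X/def2-TZVP//B3LYP-D3(BJ)/def2-SVP, in electronic energy in the gas phase, raises the barrier, counted from the separated molecules, by 5.8 kcal/mol. For the third, going from B3LYP-D3(BJ)/def2-SVP to ωB97M-V/def2-TZVP//B3LYP-D3(BJ)/def2-SVP, in electronic energy in the gas phase, raises the barrier, counted from the separated molecules, by 6.2 kcal/mol.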